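Which bonds have to be made here, and which broken? Follow the labels through `[CH2:7]=[S+:2][O-:9].C/[CH:3]=[CH:6]\c1cccnc1>>C[C@H:3]1[O:9][S:2][CH2:7][C@H:6]1c1cccnc1`. As drawn, from left to right, this step is a 1,3-dipolar cycloaddition of a sulfine (a thiocarbonyl oxide) to an alkene. You need two new bonds: C7-C6 forms and O9-C3 forms. And what is broken? No pair of atoms comes apart: C7-S2 drops to a single bond, and C6-C3 drops to a single bond.

What are you looking at on the left? One molecule is the sulfine `[CH2:7]=[S+:2][O-:9]`: C7 is a methylene end, double-bonded to S2, which has a formal positive charge, and S2 holds O9, which has a formal negative charge. The other is the alkene `C/[CH:3]=[CH:6]\c1cccnc1`: C3 carries a methyl group and a hydrogen, C6 carries a hydrogen and a pyridine ring, and the drawing has the methyl group and the ring cis on the double bond. The ring nitrogen stands two bonds from the ring carbon attached to C6. And on the right? You have one molecule, `C[C@H:3]1[O:9][S:2][CH2:7][C@H:6]1c1cccnc1`, a neutral saturated ring of five atoms, running C3, O9, S2, C7, C6. Both formal charges are gone. C3 and C6 are stereocentres as drawn.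

The energies are electronic, in the gas phase; one set of geometries, optimised at B3LYP-D3(BJ)/def2-SVP, serves both levels; each reaction energy is taken between the separate, relaxed molecules of the two sides. This step's reaction energy is -46.8 kcal/mol at B3LYP-D3(BJ)/def2-SVP and -29.2 kcal/mol at B3LYP-D3(BJ)/def2-TZVP; that is a shift of +17.6 kcal/mol. Over 512 counted steps of this class, the median shift is +18.3 kcal/mol and eight of ten fall between +17.3 kcal/mol and +19.8 kcal/mol; this step, one of those counted, lies inside that span. For a further step of this class, add 18.3 kcal/mol to its reaction energy at B3LYP-D3(BJ)/def2-SVP to estimate the one at B3LYP-D3(BJ)/def2-TZVP, with a margin of 1.5 kcal/mol, as far as that span reaches from the median; such a margin covers the move from one level to the other and says nothing of the error left at the second. For this step the rule yields -46.8 kcal/mol plus 18.3 kcal/mol, that is -28.5 kcal/mol, where B3LYP-D3(BJ)/def2-TZVP gives -29.2 kcal/mol, 0.7 kcal/mol away, inside the margin.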